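A: Start with `O=[C:8]([N:3]=[N+:7]=[N-:4])[c:1]1ccc(C(F)(F)F)cc1`. C8 carries the carbonyl oxygen and has two further neighbours: the ring carbon C1 and N3, the inner end of the azide chain N3, N7, N4. That chain bears the formal charges, plus on N7 and minus on N4. The trifluoromethyl group stands para to C1 on the ring.

B: Does that group stand on any of the reacting atoms?

A: As drawn, it stands on none of them.

B: And the other side of the arrow?

A: There we have `O=[C:8]=[N:3][c:1]1ccc(C(F)(F)F)cc1` and `[N:4]#[N:7]`. N3 begins with the neighbours C8 and N7 and ends with C8 and C1. C1-N3 forms, C1-C8 breaks and N3-N7 breaks. C8-N3 rises to a double bond, and C8 ends up bonded to oxygen and N3 alone. N7-N4 rises to a triple bond, and N7 and N4 leave as one molecule.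

B: Give me the class.

A: As drawn, from left to right, this step is a Curtius rearrangement.

B: Then here is what is open. How high is the barrier of this step? From which point on the energy surface is it counted? And how does the number respond when the structures stay put and the energy comes from another level?

A: Take the convention for the count. Energies are given in electronic energy at ωB97M-V/def2-TZVP//B3LYP-D3(BJ)/def2-SVP in the gas phase, unless something else is named, and a barrier is counted from the reactant at its lowest located minimum. For this saddle point the calculation has a barrier of 31.8 kcal/mol in electronic energy above the reactant at its lowest located minimum at ωB97M-V/def2-TZVP//B3LYP-D3(BJ)/def2-SVP in the gas phase.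

B: One molecule goes in, with no partner beside it. What about the minimum at the reactant end of the path?

A: That minimum is a starting point of its own, and the path has a barrier of 31.8 kcal/mol in electronic energy above the minimum at the reactant end of the path at ωB97M-V/def2-TZVP//B3LYP-D3(BJ)/def2-SVP in the gas phase.

B: Now the levels, side by side, on one set of structures.

A: Keeping the structures of the saddle point and of the minima on both sides as B3LYP-D3(BJ)/def2-SVP gave them, the barrier in electronic energy above the reactant at its lowest located minimum in the gas phase is 41.1 kcal/mol at B3LYP-D3(BJ)/def2-SVP, 46.0 kcal/mol at PBE0-D3(BJ)/def2-SVP, 43.4 kcal/mol at ωB97X-D/def2-SVP, 36.6 kcal/mol at ωB97X-D/def2-TZVP and 31.8 kcal/mol at ωB97M-V/def2-TZVP.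

B: Set them against the level that produced the geometries. What is the shift for the second one you named?

A: In electronic energy in the gas phase, the change from B3LYP-D3(BJ)/def2-SVP to PBE0-D3(BJ)/def2-SVP//B3LYP-D3(BJ)/def2-SVP raises the barrier, counted from the reactant at its lowest located minimum, by 4.9 kcal/mol.

B: And for the third?

A: In electronic energy in the gas phase, the change from B3LYP-D3(BJ)/def2-SVP to ωB97X-D/def2-SVP//B3LYP-D3(BJ)/def2-SVP raises the barrier, counted from the reactant at its lowest located minimum, by 2.3 kcal/mol.

B: The fourth, then.

A: In electronic energy in the gas phase, the change from B3LYP-D3(BJ)/def2-SVP to ωB97X-D/def2-TZVP//B3LYP-D3(BJ)/def2-SVP lowers the barrier, counted from the reactant at its lowest located minimum, by 4.5 kcal/mol.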